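How do I reason through what happens when this ylide meets propyne, and how high is the barrier for it?

Start with the bonds to be made and broken in `C=C/[CH:9]=[N+:6](\C)[CH2-:7].C[C:2]#[CH:1]>>C=C[C@H:9]1[N:6](C)[CH2:7][C:2](C)=[CH:1]1`. C9-C1 and C7-C2 are the two new bonds, and no bond breaks outright. C9-N6 drops to a single bond and C1-C2 drops to a double bond. Those four changes are enough to work out the product atom by atom.

Look at the left-hand partner, the azomethine ylide. Its three-atom chain runs C9, N6, C7. C9 carries a hydrogen and the vinyl group and is drawn double-bonded to N6. N6 carries a methyl group and a formal positive charge. C7 is a methylene end with a formal negative charge, and it stands single-bonded to N6. The chain has no net charge. The other partner, propyne, offers two atoms: C1 is the alkyne carbon with the hydrogen, and C2 is the one with the methyl group.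

Now join the ends. C9 takes C1 and C7 takes C2, so the chain of three and the pair of two close into a ring of five atoms in the product, in the order C9, N6, C7, C2, C1. Walk round that ring. N6 is now a neutral amine nitrogen with three single bonds, and the formal charges are gone. C7 is a ring methylene. C2 bears its methyl group and keeps a double bond to C1, which bears its hydrogen. C9 has four different substituents, namely hydrogen, the vinyl group, N6 and C1, so it is a stereocentre in the product. The vinyl double bond lies outside the ring and stands as drawn on both sides of the arrow.

At the saddle point the reacting atoms form a ring of five atoms. How high is the pass to it?

Each number in a solvent rests on single points at the gas-phase geometries, in electronic energy at B3LYP-D3(BJ)/def2-SVP, and is set against the gas phase; the barrier is counted from the complex of the two partners; up to 0.5 kcal/mol counts as about the same. For this step the calculation finds a barrier of 5.8 kcal/mol in the gas phase. Acetonitrile raises the barrier by 1.1 kcal/mol in the conductor-like model and raises it by 1.3 kcal/mol in SMD. Toluene raises the barrier by 0.6 kcal/mol in the conductor-like model and raises it by 0.6 kcal/mol in SMD. In the conductor-like model the barrier comes out about the same in acetonitrile and in toluene: 0.5 kcal/mol apart. Charges are IAO charges. The labelled atoms are C9, the carbon with the vinyl group; N6, the nitrogen with the methyl group; C7, the methylene end; C1, the alkyne carbon with the hydrogen; and C2, the alkyne carbon with the methyl group: C9-C1 and C7-C2 form, C9-N6 drops to a single bond, and C1-C2 drops to a double bond. At the transition state the labelled atoms bear about as much charge, signs aside, as at the reactant end of the path. Take 100 steps computed alike whose labelled atoms bear about as much charge, signs aside, at the transition state: acetonitrile in the conductor-like model lowers the barrier in 51 of them, leaves it about the same in 33 and raises it in 16; this step is among the 16 with the higher barrier; in SMD acetonitrile raises this step's barrier.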